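I start with the step as drawn: `CC(=O)[C@H:9]1[CH:3]=[CH:2][CH2:1][S@:5](=O)[O:4]1>>CC(=O)/[CH:9]=[CH:3]\[CH:2]=[CH2:1].O=[S:5]=[O:4]`. C9 carries an acetyl group and is bonded to O4 and to C3. C3 and C2 hold the ring's double bond. C1 is a methylene next to S5, and S5 carries one further oxygen beside O4. The ring as drawn has six atoms: C1, C2, C3, C9, O4 and S5.

Two bonds must break: C1-S5 and C9-O4. C2-C3 drops to a single bond. C1-C2 rises to a double bond, and so does C3-C9. O4-S5 gains double-bond character.

As drawn, from left to right, this step is a retro-hetero-Diels-Alder loss of sulfur dioxide from a sultine to a diene.

At the transition state the reacting atoms form a ring of six atoms, and its shape is endo, with the acetyl carbonyl group s-cis to the forming C3-C9 double bond. That saddle point is one structure. How high does it stand? Does its height stay put when I change the kind of energy? From where do I count?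

I need a convention before I can answer: the level is ωB97M-V/def2-TZVP//B3LYP-D3(BJ)/def2-SVP in the gas phase and the energies are given in electronic energy, unless something else is named; a barrier is counted from the reactant at its lowest located minimum.

I begin with the bare energy. The calculation finds a barrier in electronic energy above the reactant at its lowest located minimum at ωB97M-V/def2-TZVP//B3LYP-D3(BJ)/def2-SVP in the gas phase that comes to 28.2 kcal/mol.

Zero-point energy is the vibrational energy that a molecule keeps even in its lowest vibrational state. With that term included, I arrive at a barrier in electronic energy with zero-point energy above the reactant at its lowest located minimum at ωB97M-V/def2-TZVP//B3LYP-D3(BJ)/def2-SVP in the gas phase that comes to 26.8 kcal/mol.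

I take the next kind of energy, enthalpy. The saddle point now carries a barrier in enthalpy above the reactant at its lowest located minimum at ωB97M-V/def2-TZVP//B3LYP-D3(BJ)/def2-SVP in the gas phase that comes to 26.9 kcal/mol.

I move on to free energy. This step shows a barrier in free energy (harmonic, 1 atm) above the reactant at its lowest located minimum at ωB97M-V/def2-TZVP//B3LYP-D3(BJ)/def2-SVP in the gas phase that comes to 27.1 kcal/mol. I can also state this as a shift: going from electronic energy to free energy (harmonic, 1 atm) at B3LYP-D3(BJ)/def2-SVP in the gas phase lowers the barrier, counted from the reactant at its lowest located minimum, by 1.1 kcal/mol.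

Now I change the treatment of the low modes. The same saddle point has a barrier in free energy (low modes after Grimme, 1 atm) above the reactant at its lowest located minimum at ωB97M-V/def2-TZVP//B3LYP-D3(BJ)/def2-SVP in the gas phase that comes to 26.7 kcal/mol.

The standard state is my last change of this sort. With harmonic modes, I write down a barrier in free energy (harmonic, 1 M) above the reactant at its lowest located minimum at ωB97M-V/def2-TZVP//B3LYP-D3(BJ)/def2-SVP in the gas phase that comes to 27.1 kcal/mol. With the other treatment of the low modes, I write down a barrier in free energy (low modes after Grimme, 1 M) above the reactant at its lowest located minimum at ωB97M-V/def2-TZVP//B3LYP-D3(BJ)/def2-SVP in the gas phase that comes to 26.7 kcal/mol.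

Now I turn to the zero of the count. There is one reactant here and no partner, and the path itself has a minimum at its reactant end. I count from that minimum and get a barrier in electronic energy above the minimum at the reactant end of the path at ωB97M-V/def2-TZVP//B3LYP-D3(BJ)/def2-SVP in the gas phase that comes to 28.2 kcal/mol.

Where does the step lead? I go to the far end of the path.

The step ends with a reaction energy in electronic energy between the minima at the two ends of the path at ωB97M-V/def2-TZVP//B3LYP-D3(BJ)/def2-SVP in the gas phase that comes to 7.2 kcal/mol.

I also note a reaction energy in electronic energy between the minima at the two ends of the path at B3LYP-D3(BJ)/def2-SVP in the gas phase that comes to 7.4 kcal/mol.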